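Look first at what sits on the reacting atoms in `CC(=O)c1ccc([C:9]#[N+:3][S-:7])cc1.C[C:1]#[C:5]Br>>CC(=O)c1ccc(-[c:9]2[n:3][s:7][c:5](Br)[c:1]2C)cc1`. On the left partner, C9 carries a benzene ring with an acetyl group at the opposite position, and C9 is triply bonded to N3, which has the formal plus charge and is joined to S7 with the formal minus charge. On the right partner, the alkyne carbon C1 carries a methyl group and the other alkyne carbon, C5, carries bromine. The acetyl group, the methyl group and the bromine all keep their places from left to right. Two bonds form, C9-C1 and S7-C5. The product, `CC(=O)c1ccc(-c2nsc(Br)c2C)cc1`, holds a five-membered ring with nitrogen next to sulfur, the bromine on the carbon beside sulfur, the methyl group on the next carbon, and the benzene ring on the carbon beside nitrogen.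

As drawn, from left to right, this step is a 1,3-dipolar cycloaddition of a nitrile sulfide to an alkyne.

As someone who makes molecules, I want a number for this step, and I want to see how that number differs from one level to another. The saddle point and the minima on both sides were optimised at B3LYP-D3(BJ)/def2-SVP, and every other level here is a single point on those same geometries. What does a swap of basis set do to the barrier? What does a swap of functional do, with the basis set kept? And what becomes of the barrier where functional and basis set are both swapped?

For what comes next, energies are given in electronic energy at B3LYP-D3(BJ)/def2-SVP in the gas phase, unless something else is named, and a barrier is counted from the separated molecules. Start with a swap of the basis set alone: going from B3LYP-D3(BJ)/def2-SVP to B3LYP-D3(BJ)/6-31G(d)//B3LYP-D3(BJ)/def2-SVP, in electronic energy in the gas phase, moves the barrier, counted from the separated molecules, by 0.1 kcal/mol, which counts as about the same. The next case swaps functional and basis set: going from B3LYP-D3(BJ)/def2-SVP to M06-2X/6-31G(d)//B3LYP-D3(BJ)/def2-SVP, in electronic energy in the gas phase, raises the barrier, counted from the separated molecules, by 4.3 kcal/mol. Now a swap of functional and basis set once again: going from B3LYP-D3(BJ)/def2-SVP to M06-2X/def2-TZVP//B3LYP-D3(BJ)/def2-SVP, in electronic energy in the gas phase, raises the barrier, counted from the separated molecules, by 5.7 kcal/mol. Then comes a swap of functional on the basis set of the geometry: going from B3LYP-D3(BJ)/def2-SVP to PBE0-D3(BJ)/def2-SVP//B3LYP-D3(BJ)/def2-SVP, in electronic energy in the gas phase, moves the barrier, counted from the separated molecules, by 0.1 kcal/mol, which counts as about the same. The remaining case swaps functional and basis set once again: going from B3LYP-D3(BJ)/def2-SVP to ωB97M-V/def2-TZVP//B3LYP-D3(BJ)/def2-SVP, in electronic energy in the gas phase, raises the barrier, counted from the separated molecules, by 3.2 kcal/mol.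

Now the barriers themselves, in that same order. With the saddle point and the minima on both sides kept as optimised at B3LYP-D3(BJ)/def2-SVP, the barrier in electronic energy above the separated molecules in the gas phase comes to 11.2 kcal/mol at B3LYP-D3(BJ)/def2-SVP, 11.1 kcal/mol at B3LYP-D3(BJ)/6-31G(d), 15.5 kcal/mol at M06-2X/6-31G(d), 16.9 kcal/mol at M06-2X/def2-TZVP, 11.1 kcal/mol at PBE0-D3(BJ)/def2-SVP and 14.4 kcal/mol at ωB97M-V/def2-TZVP.

What about the two ends of the reaction, the separate starting molecules and the finished ring? The calculation has a reaction energy of -80.1 kcal/mol in electronic energy between the separate, relaxed molecules of the two sides at B3LYP-D3(BJ)/def2-SVP in the gas phase. Beside it stands a reaction energy of -81.6 kcal/mol in electronic energy between the separate, relaxed molecules of the two sides at B3LYP-D3(BJ)/6-31G(d)//B3LYP-D3(BJ)/def2-SVP in the gas phase. Next come a reaction energy of -83.2 kcal/mol in electronic energy between the separate, relaxed molecules of the two sides at M06-2X/6-31G(d)//B3LYP-D3(BJ)/def2-SVP in the gas phase and a reaction energy of -80.4 kcal/mol in electronic energy between the separate, relaxed molecules of the two sides at M06-2X/def2-TZVP//B3LYP-D3(BJ)/def2-SVP in the gas phase. The remaining two entries are a reaction energy of -89.7 kcal/mol in electronic energy between the separate, relaxed molecules of the two sides at PBE0-D3(BJ)/def2-SVP//B3LYP-D3(BJ)/def2-SVP in the gas phase and a reaction energy of -88.2 kcal/mol in electronic energy between the separate, relaxed molecules of the two sides at ωB97M-V/def2-TZVP//B3LYP-D3(BJ)/def2-SVP in the gas phase.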